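`CC(=O)[N-:2][N+:1](C)=[CH2:3].C[C:9]#[CH:8]`

Student: When the ylide and propyne join into a ring, what happens to the bonds along the way, and where does the top of the hill sit?

Tutor: Start with the bonds themselves. C3-C9 forms and N2-C8 forms; those are the new links between the two molecules. Inside the partners, the drawn double bond C3-N1 drops to a single bond, and the drawn triple bond C9-C8 goes to a double bond in the product. Here is the whole change with labels on the reacting atoms: `CC(=O)[N-:2][N+:1](C)=[CH2:3].C[C:9]#[CH:8]>>CC(=O)[N:2]1[N:1](C)[CH2:3][C:9](C)=[CH:8]1`.

Now read the two partners. In `CC(=O)[N-:2][N+:1](C)=[CH2:3]` the methylene carbon C3 is doubly bonded to N1, which carries a methyl group and the formal positive charge. N1 is bonded to N2, which carries the formal negative charge and the acetyl group. So the three atoms C3, N1 and N2 stand in a row, with the two ends free to take a new bond each. In `C[C:9]#[CH:8]` the carbon C9 bears the methyl group and C8 bears the hydrogen. Joining C3 to C9 and N2 to C8 closes a five-membered ring, and the product `CC(=O)N1C=C(C)CN1C` has no formal charges left.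

That leaves questions the drawing cannot settle. How high is the climb? Where on the path does the transition state lie? How long are the two new bonds there, and how long are they further on, once the energy is on the product side?

Two conventions before any number. For the energies, what follows is electronic energy at B3LYP-D3(BJ)/def2-SVP in the gas phase wherever nothing else is named, with each barrier counted from the complex of the two partners. For the bonds, by bond order is meant the Wiberg bond order in the IAO basis.

Walk along the path from the reactant end and stop at the top. What to look at there is the pair of gaps between the two molecules, methylene carbon to substituted alkyne carbon and amide nitrogen to terminal alkyne carbon. In the calculation, at 27% of the stretch of the path in which the bonds change the electronic energy at B3LYP-D3(BJ)/def2-SVP in the gas phase is 15.1 kcal/mol above the complex of the two partners, with C3-C9 at 2.18 Å (bond order 0.34), N2-C8 at 2.36 Å (0.23). As for the place of this summit, judged by how far the bond changes have come, the transition state is early.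

The height of the climb comes out as a barrier of 15.1 kcal/mol in electronic energy above the complex of the two partners at B3LYP-D3(BJ)/def2-SVP in the gas phase. A single-point energy on the same geometries yields a barrier of 17.1 kcal/mol in electronic energy above the complex of the two partners at ωB97M-V/def2-TZVP//B3LYP-D3(BJ)/def2-SVP in the gas phase.

You may also ask whether the path pauses anywhere between the two ends, in a second hump or a resting place. On that, the path has a single stage.

Now go on past the summit, toward the ring. Keep your eye on the same two distances and their bond orders, and note on which side of the starting complex the energy now stands. Computed for this later position, at 74% of the stretch of the path in which the bonds change the electronic energy at B3LYP-D3(BJ)/def2-SVP in the gas phase is 29.2 kcal/mol below the complex of the two partners, with C3-C9 at 1.54 Å (bond order 0.97), N2-C8 at 1.66 Å (0.87).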